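`N[c:1]1[n:6][cH:5][o:8][cH:3]1`

Question: how does replacing the amino group on C1 by a hydroxy group change the barrier for moving H3 from C3 to C1 in this ring, and what does the saddle point look like in each case?

Read the structures as drawn. The reactant of the amino member is `N[c:1]1[cH:3][o:8][cH:5][n:6]1`, that of the hydroxy member `O[c:1]1[cH:3][o:8][cH:5][n:6]1`. Each is a five-membered ring holding one oxygen and one nitrogen atom. C1 carries the varied group and is bonded to N6 and to C3. C3 carries H3 and is bonded to O8. In the product, `N[C@H:1]1[C-:3]=[O+:8][CH:5]=[N:6]1` or `O[C@@H:1]1[C-:3]=[O+:8][CH:5]=[N:6]1`, the C3-H3 bond breaks and the C1-H3 bond forms. C1 then has four single bonds, and C3 is drawn with a negative formal charge beside a positive O8. The varied group sits directly on an atom that receives a bond, and next to the atom that gives one up.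

The forecaster reasoned that both groups donate into the ring of the flat reactant and that the amino group would do this more strongly. It reasoned that this stabilisation should vanish once C1 is tetrahedral. The forecaster argued that the pull of the hydroxy oxygen through the single bonds would then stabilise the charge on the neighbouring C3. From both arguments the forecaster expected the hydroxy member to have the lower barrier, by a gap of a few units of energy.

For the energies, what follows is electronic energy at ωB97X-D3/def2-TZVP in the gas phase wherever nothing else is named, with each barrier counted from the reactant as the data set optimised it. The energies at ωB97X-D3/def2-TZVP are those of the data set of Grambow, Pattanaik and Green; the set checked for each saddle point that the motion of the imaginary mode fits the bonds that change and reports no path followed down from any of them; bond orders, charges and any energy named at B3LYP-D3(BJ)/def2-SVP are ours, on the data set's geometries. On which member has which barrier, the blind forecast that the hydroxy member would have the lower barrier does not hold: the barrier in electronic energy at ωB97X-D3/def2-TZVP in the gas phase (above the reactant as the data set optimised it) for the amino member, 68.9 kcal/mol, is lower than that for the hydroxy member, 71.2 kcal/mol. Set side by side, the barrier in electronic energy at ωB97X-D3/def2-TZVP in the gas phase (above the reactant as the data set optimised it) of the hydroxy member lies 2.3 kcal/mol above that of the amino member. The blind forecast of 3.0 kcal/mol for the gap by which the hydroxy member would lie below the other, both barriers taken in electronic energy at ωB97X-D3/def2-TZVP in the gas phase (above the reactant as the data set optimised it), came out 5.3 kcal/mol too large.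

Now the two saddle points. Three of the named atoms, C1, C3 and H3, form a ring there. The group stands on C1, and the bond to ask about next is C1-H3, beside its partner C3-H3. In the optimised structure, C3-H3 at the transition state of the amino member, 1.53 Å, is longer than C1-H3, 1.20 Å. Likewise, C1-H3 at the transition state of the hydroxy member, 1.21 Å, is shorter than C3-H3, 1.52 Å.

For how far each bond has changed, bond orders are Wiberg bond orders in the IAO basis, at B3LYP-D3(BJ)/def2-SVP on the data set's geometries. By that count, C3-H3 and C1-H3 are about equally far along at the transition state of the amino member, and at the transition state of the hydroxy member, C3-H3 and C1-H3 are about equally far along. Across the pair, the two members are about the same in the C1-H3 distance, the C3-H3 distance, the share of its change in bond order that C1-H3 has made and the share of its change in bond order that C3-H3 has made, all at the transition state. As to position, the transition state is late in both members.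

What remains is the energy of the product side: the reaction energy in electronic energy at ωB97X-D3/def2-TZVP in the gas phase (between the two sides as the data set optimised them) for the hydroxy member, 65.7 kcal/mol, is higher than that for the amino member, 63.2 kcal/mol.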